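`[Rh+2:1]<-1<-2<-3<-4(<-[cH]5[cH]4[cH]1[cH]3[cH-]25)(<-[n:2]1c([n+](c2-c(n1CC)nc(=O)n(c2=O)C)[O-])-c1oc(C)c[cH:4]1)[O:6]C(C)=[O:5]`

The nitrogen N2 of a six-membered ring sits next to the metal Rh1, beside the oxygen O6, in this step: `[Rh+2:1]<-1<-2<-3<-4(<-[cH]5[cH]4[cH]1[cH]3[cH-]25)(<-[n:2]1c([n+](c2-c(n1CC)nc(=O)n(c2=O)C)[O-])-c1oc(C)c[cH:4]1)[O:6]C(C)=[O:5]>>[Rh+2:1]<-1<-2<-3<-45(<-[n:2]6c(-c7oc(c[c:4]75)C)[n+]([O-])c5-c(n6CC)nc(n(C)c5=O)=O)(<-[O:6]=C([OH:5])C)<-[cH]5[cH]4[cH-]3[cH]1[cH]25`. The change drawn is a metalation of an aromatic carbon by rhodium, with the proton passed to a bound carboxylate. At the start Rh1 bears cyclopentadienyl and acetate. A neural network potential named OrbMol v2 supplied energies and coordinates. The complex is a cation with one charge, treated without a counterion. The ring of N2 carries an ethyl group on the adjacent nitrogen and an oxide oxygen on a further nitrogen, and it shares an edge with a second six-membered ring that holds two carbonyl groups and a methyl group on nitrogen. The carbon beside N2 bears a furan ring with its own methyl group, and C4 of that furan carries H4. O5 is the second oxygen of the acetate. Which atoms exchange partners here? As drawn, Rh1-C4 and H4-O5 form, and C4-H4 breaks. How far does the drawing settle the place of C4 relative to the metal? At the start C4 touches Rh1, though no bond is drawn, and Rh1-C4 runs from 2.55 Å in the reactant form to 2.16 Å at the transition state and to 2.00 Å in the product form. How far has H4 travelled at the transition state? In the reactant form C4-H4 is 1.08 Å, at the transition state 1.30 Å, and H4-O5 is 1.32 Å in the transition state and 0.98 Å in the product form. The angle C4-H4-O5 is 174° in the transition structure. Do N2 and O6 stay on Rh1 through the transfer? Rh1-N2 is 2.17 Å in the reactant form, 2.19 Å at the transition state and 2.21 Å in the product form, and Rh1-O6 passes from 2.03 Å through 2.07 Å in the transition structure to 2.13 Å. The new ring runs through Rh1, N2, two carbons and C4, five members in all. The angle N2-Rh1-C4 moves from 79° at the saddle point to 78° in the product form. OrbMol v2 imitates ωB97M-V/def2-TZVPD; a small network taught at that level on like steps corrected its electronic energies. Zero-point energy is left out of the electronic energies, while a hydrogen moves in this step. The measure is gas-phase electronic energy, from the starting minimum. The path requires a climb of 11.6 kcal/mol to the saddle point. The path was followed from a single initial conformer. The barrier starts from the form with a free carboxylate arm, not from the chelate. The step ends 5.6 kcal/mol below its start, and the product form faces a return barrier of 17.2 kcal/mol. Just this one step of the cycle was computed.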